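`COC(=O)[C:4]1=[C:2](C)[N:3](c2ccccc2)[C:10](=[O:8])[C:1]1=[O:7]`

A phenyl group on N3, a methyl group on C2 and a methyl ester group on C4 are the substituents of the reacting ring in `COC(=O)[C:4]1=[C:2](C)[N:3](c2ccccc2)[C:10](=[O:8])[C:1]1=[O:7]>>COC(=O)[C:4](/[C:2](C)=[N:3]/c1ccccc1)=[C:1]=[O:7].[C-:10]#[O+:8]`. The step drawn here, read from left to right, is a loss of carbon monoxide from a pyrrole-2,3-dione to an imidoylketene. The reactant is a five-membered ring of N3, C2, C4, C1 and C10, with one nitrogen and four carbons. C2 and C4 are joined by the ring's carbon-carbon double bond. N3 is an amide nitrogen: it is bonded to C2, to C10 and to the ipso carbon of the phenyl group, and it carries no hydrogen. C10 is a carbonyl carbon bearing O8 and sits between N3 and C1. C1 is a second carbonyl carbon bearing O7 and sits between C10 and C4, so the two carbonyl groups are adjacent in the ring. The ester carbonyl on C4 stands outside the ring. Two bonds break, N3-C10 and C10-C1, and both are ring bonds, so the ring opens and C10 leaves with O8 as carbon monoxide. In the same step C4-C2 drops to a single bond. N3-C2 rises to a double bond, the imine of the product, with the methyl group on C2 and the phenyl group on N3. C1-C4 rises to a double bond, which with the carbonyl at C1 makes the ketene, and C4 still bears the ester group. C10-O8 rises to a triple bond in the released carbon monoxide. Geometries from B3LYP-D3(BJ)/def2-SVP; on them electronic energies in the gas phase, barriers from the reactant at its lowest located minimum. From M06-2X/def2-TZVP to ωB97M-V/def2-TZVP this step's barrier goes from 40.3 kcal/mol to 41.0 kcal/mol: by +0.7 kcal/mol. The 84 steps of its class computed alike show +0.1 kcal/mol in the median for that change, eight of ten between -0.3 kcal/mol and +0.5 kcal/mol: this step lies over the upper end of that span. The class's median move, +0.1 kcal/mol, is small: what counts on a next step of this class computed alike is the allowance: the barrier at M06-2X/def2-TZVP with the median added came within 0.4 kcal/mol of the barrier at ωB97M-V/def2-TZVP in eight of ten or more of these steps. Held against this step: the sum, 40.4 kcal/mol, lies 0.6 kcal/mol from the barrier at ωB97M-V/def2-TZVP, 41.0 kcal/mol: outside the allowance.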